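I begin by hunting for the bond that forms and the bond that breaks. Here is the step: `[Pd+:6]([c:5]1nc2ccccn2c1/C=C/C(=O)N1S(=O)(C=CCC1)=O)(<-[OH:1][B-:3]([c:2]1cccs1)(O)O)<-[P:4](c1ccccc1)(c1ccccc1)c1ccccc1>>[Pd:6](<-[P:4](c1ccccc1)(c1ccccc1)c1ccccc1)(<-[OH:1][B:3](O)O)([c:2]1cccs1)[c:5]1c(/C=C/C(=O)N2S(=O)(=O)C=CCC2)n2ccccc2n1` Pd6-C2 forms and C2-B3 breaks. The change drawn is a transmetalation from a bound boronate. Now I take stock of palladium. Its carbon partner, C5, belongs to the imidazole ring of an imidazopyridine, a fused bicycle with a ring nitrogen at the fusion. The ring carbon next to C5 carries an alkene chain. That chain ends in an amide carbonyl, attached to the nitrogen of a cyclic sulfonamide whose ring holds an alkene of its own. P4 belongs to triphenylphosphine. The remaining neighbour on the left of the drawing is O1, a hydroxy oxygen that also sits on B3. I turn to boron. It holds O1, further hydroxy groups and C2 of a thiophene ring. The thienyl group is the traveller. The drawing puts a plus on palladium and a minus on boron. In the end drawing, both charges are gone, the thienyl group sits on palladium, and boron holds only oxygens, still attached through O1. Both energies and geometries are those of OrbMol v2, a neural network potential. How far does the thienyl carbon reach in the starting form? At the start C2 is bound to B3 and already reaches the fourth site on Pd6. Pd6-C2 passes from 2.38 Å through 2.13 Å at the top of the barrier to 2.04 Å. How far has the old bond gone at the summit? C2-B3 is 1.65 Å in the starting form and 2.01 Å at the top of the barrier. What happens around boron as its carbon leaves? In the starting form B3-O1 is 1.53 Å, at the top of the barrier 1.47 Å, in the final form 1.41 Å. The sum of the three oxygen-boron-oxygen angles at B3 reads 343° at the top of the barrier, against 330° in the starting form and 360° in the final form. How does the transferring carbon swing relative to the oxygen on the metal? The angle C2-Pd6-O1 is 67° in the starting form, 78° at the top of the barrier and 84° in the final form. Which groups face each other on the metal? Around Pd6, C2 faces P4 and O1 faces C5 at the top of the barrier. Does the bond to the imidazopyridine carbon take part? In the starting form Pd6-C5 is 1.96 Å, at the top of the barrier 1.96 Å, in the final form 1.95 Å. The potential mimics ωB97M-V/def2-TZVPD. Now I turn to the energies. Counting starts at the starting form, with gas-phase electronic energy. I read a 15.8 kcal/mol barrier for this transfer. The path started from one starting conformer. The second minimum sits 4.1 kcal/mol above the first. The same profile gives a barrier of 11.7 kcal/mol for the way back. This is one step of the cycle, from a complex treated as already formed.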